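In `Clc1ccc(C[C:2]#[CH:7])cc1.C[S:1][OH:4]>>C[S@@:1]([C:2](Cc1ccc(Cl)cc1)=[CH2:7])=[O:4]`, a methylene group sits on C2 and a single hydrogen on C7, at the two ends of the triple bond, while the partner has a methyl group on S1 and the hydrogen H4 on O4. The step drawn here, read from left to right, is a syn addition of a sulfenic acid to an alkyne over five centres, giving the vinyl sulfoxide. The left side holds two separate molecules. One is `[CH:7]#[C:2]Cc1ccc(Cl)cc1`, a terminal alkyne with C7 as its end carbon; its methylene group links C2 to a benzene ring, and a chlorine stands para to that link on the ring. The other is `C[S:1][OH:4]`, the sulfenic acid, with S1 joined to O4 by a single bond. The right side is one molecule, `[CH2:7]=[C:2](Cc1ccc(Cl)cc1)[S@:1](C)=[O:4]`, which holds every atom of the two on the left. Two bonds are new on the product side: C2-S1 and C7-H4. The bond O4-H4 is gone, and H4 passes from O4 to C7. C7-C2, triple on the left, is drawn double on the right. C7 ends up as a methylene end with two hydrogens. C2 bears no hydrogen on either side, and in the product its partners are C7, S1 and the benzylic methylene group. The sulfur-oxygen bond is drawn double in the product. S1 there carries the methyl group, C2 and O4, and the drawing gives one of its two mirror forms.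

Both levels are run on one set of geometries, from B3LYP-D3(BJ)/def2-SVP; the energies are electronic, in the gas phase; each reaction energy is taken between the separate, relaxed molecules of the two sides. At B3LYP-D3(BJ)/def2-SVP this step's reaction energy is -29.0 kcal/mol; at B3LYP-D3(BJ)/def2-TZVP it is -34.0 kcal/mol: a shift of -5.0 kcal/mol. For this class (289 counted steps), shifts run from -6.6 kcal/mol to -4.5 kcal/mol in eight cases of ten, with a median of -5.9 kcal/mol; this step is among those counted and lies inside that span. For a further step of this class, take 5.9 kcal/mol off the value at B3LYP-D3(BJ)/def2-SVP, and the result estimates its reaction energy at B3LYP-D3(BJ)/def2-TZVP, give or take 1.4 kcal/mol, that span's farthest reach from its median; the margin is on the shift between the two levels alone, not on how accurate either level is. This step by the rule: -29.0 kcal/mol less 5.9 kcal/mol comes to -34.9 kcal/mol; the value computed at B3LYP-D3(BJ)/def2-TZVP is -34.0 kcal/mol, a gap of 0.9 kcal/mol, inside the margin.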